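`O=S(=O)(c1ccccc1)[CH:7]=[N+:3]=[N-:6].CS[C:8]#[CH:1]>>CS[C:8]1=[CH:1][N:6]=[N:3][C@@H:7]1S(=O)(=O)c1ccccc1`

`O=S(=O)(c1ccccc1)[CH:7]=[N+:3]=[N-:6].C[C:8]#[CH:1]>>C[C:8]1=[CH:1][N:6]=[N:3][C@@H:7]1S(=O)(=O)c1ccccc1`

Taken from left to right as drawn, each of the two reactions is a 1,3-dipolar cycloaddition of a diazo compound to an alkyne.

The single change between the two structures is the group on C8: a methylthio group in the methylthio member, a methyl group in the methyl member. On the left-hand side of each reaction stand two separate molecules. One is common to both members, a diazo compound whose C7 carries a hydrogen and a phenylsulfonyl group and is joined through N3 to the terminal N6, with a positive formal charge on N3 and a negative one on N6. The other is a terminal alkyne, with the triple bond C8-C1, a hydrogen on C1 and the varied group on C8. On the right-hand side of each reaction stands one molecule, built on a ring of five atoms that runs C7, C8, C1, N6, N3 and back to C7, and both formal charges are gone. In both members C7-C8 forms and N6-C1 forms. C7-N3 drops to a single bond, and C8-C1 drops to a double bond. On the left-hand side the varied group is attached directly to C8, an atom of the triple bond, through sulfur in the methylthio member and through carbon in the methyl member. On the right-hand side it is attached to C8 as a ring atom, so it sits on an atom whose bonds change, next to C7 and C1.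

The reaction energies compared are electronic ones, for the gas phase; which member has the lower, that is the more negative, reaction energy is said only for differences above 1.0 kcal/mol; right-hand side less left-hand side, taken between the separate, relaxed molecules of the two sides: that is either member's reaction energy; structures are not part of the comparison: reactants and products are those optimised at B3LYP-D3(BJ)/def2-SVP for both levels.

The methylthio member has a reaction energy of -53.4 kcal/mol at M06-2X/def2-TZVP, the methyl member one of -50.5 kcal/mol: the methylthio member is lower in reaction energy by 2.9 kcal/mol.

Taken at ωB97M-V/def2-TZVP, the reaction energy is -57.9 kcal/mol in the methylthio member's case and -55.2 kcal/mol in the methyl member's: the methylthio member is lower in reaction energy by 2.7 kcal/mol.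

The methyl member's reaction energy less the methylthio member's equals the energy of an exchange on paper, in which the methyl member's reaction runs forwards and the methylthio member's backwards.

Between M06-2X/def2-TZVP and ωB97M-V/def2-TZVP the shifts in reaction energy are -4.5 kcal/mol for the methylthio member, -4.7 kcal/mol for the methyl member; the difference reads +2.9 kcal/mol at M06-2X/def2-TZVP and +2.7 kcal/mol at ωB97M-V/def2-TZVP and so changes by 0.2 kcal/mol.

For this class the count runs over 566 pairs, which draw on 491 reactions: 0.4 kcal/mol is the median size of a difference's change, 5.2 kcal/mol that of a reaction energy's shift; in eight pairs out of ten the change is 0.7 kcal/mol or less; of 446 pairs with a lower member at M06-2X/def2-TZVP, that member is still the lower at ωB97M-V/def2-TZVP in 436, the other one in none, and the call is too close in 10; this pair is one of the pairs counted for the class.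

Given a further pair from this class, take the difference as it stands at M06-2X/def2-TZVP and use that value at ωB97M-V/def2-TZVP: eight pairs out of ten stay within 0.7 kcal/mol; in 436 of the 446 ranked pairs the lower member stays the same; for a single reaction energy the median shift is 5.2 kcal/mol: at least twice a difference's 0.4 kcal/mol; whether either level is right in itself, these counts do not say.

This pair's own difference changes by 0.2 kcal/mol between the two settings, within the rule's 0.7 kcal/mol; the methylthio member stays the lower member, at M06-2X/def2-TZVP and at ωB97M-V/def2-TZVP.

How often such an estimate holds was counted on some computed cases of the class; for further cases it may hold less often.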